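`C[C:1]([CH3:10])=[CH:7][N-:8][N+:9]#[C:4]C1OCCO1`

Two methyl groups sit on C1 and a dioxolane ring sits on C4 in the reaction as drawn, `C[C:1]([CH3:10])=[CH:7][N-:8][N+:9]#[C:4]C1OCCO1>>C[C:1](=[CH2:10])/[CH:7]=[N:8]\[N:9]=[CH:4]\C1OCCO1`. The step drawn here, read from left to right, is a [1,6] shift of hydrogen from a methyl group, cis to the dipole on the far carbon of the vinyl group, to the nitrile carbon of an N-vinyl nitrile imine, giving an azine. This shift is one of two rival steps of this nitrile imine, and this calculation does not show it to beat the other, ring closure to a 4H-pyrazole. The reactant, `C[C:1]([CH3:10])=[CH:7][N-:8][N+:9]#[C:4]C1OCCO1`, is a neutral molecule with two formal charges: N8 bears a negative formal charge and N9 a positive one. N8 is bonded to C7, a carbon with one hydrogen that is doubly bonded to C1. N9 is triply bonded to C4, whose other partner is the ring carbon between the two oxygen atoms. The dioxolane ring has five atoms, two of them oxygen. C10 is one of the two methyl carbons on C1, and H10 is one of its three hydrogens. The product, `[CH2:10]=[C:1](C)/[CH:7]=[N:8]\[N:9]=[CH:4]\C1OCCO1`, carries no formal charge. On the product side the H10-C4 bond is new, and C4 bears the former H10 and the ring carbon. The H10-C10 bond is gone, and C10 is a methylene end with two hydrogens. C10-C1 rises to a double bond, and C7-N8 rises to a double bond. C1-C7 drops to a single bond, and N9-C4 drops to a double bond. Each reaction energy is taken between the reactant and the product, each at its lowest located minimum; electronic energies in the gas phase are used throughout; one set of geometries, optimised at B3LYP-D3(BJ)/def2-SVP, serves both levels. From M06-2X/def2-TZVP to ωB97M-V/def2-TZVP this step's reaction energy goes from -21.0 kcal/mol to -23.6 kcal/mol: the reaction energy shifts by -2.6 kcal/mol. For this class (99 counted steps), the median shift is -3.7 kcal/mol and eight of ten fall between -5.1 kcal/mol and -2.9 kcal/mol; this step is among those counted and lies over that span. Given a further step of the class, take 3.7 kcal/mol off its reaction energy at M06-2X/def2-TZVP to estimate the one at ωB97M-V/def2-TZVP, usually to within 1.4 kcal/mol (how far that span reaches from its median); it is the shift's spread that the margin measures: how near either level comes to the true value is another matter. Applied to this step, the rule turns -21.0 kcal/mol into -24.7 kcal/mol (less 3.7 kcal/mol), against -23.6 kcal/mol at ωB97M-V/def2-TZVP; the difference, 1.1 kcal/mol, is inside the margin; without the median shift the two values lie 2.6 kcal/mol apart; a step beyond the span's end nearer the median can still lie inside the margin, which is the span's longer side.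

How often such an estimate holds was counted on some computed cases of the class; for further cases it may hold less often.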